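`CC(=O)[C:4]#[N+:7][O-:3].COc1ccc(C[C:1]#[CH:8])cc1`

Which bonds must be made and which must lose order among C4, N7, O3, C1 and C8 in `CC(=O)[C:4]#[N+:7][O-:3].COc1ccc(C[C:1]#[CH:8])cc1>>COc1ccc(C[c:1]2[c:4](C(C)=O)[n:7][o:3][cH:8]2)cc1`, and how high is the barrier of this step?

The step drawn here, read from left to right, is a 1,3-dipolar cycloaddition of a nitrile oxide to an alkyne.

The bonds to be made are C4-C1 and O3-C8, and no bond breaks outright. The nitrile oxide `CC(=O)[C:4]#[N+:7][O-:3]` supplies C4, N7 and O3. C4 is joined to N7 by a triple bond, N7 carries the formal positive charge, and O3, joined to N7 by a single bond, carries the formal negative charge. C4 has no hydrogen and bears an acetyl group through that group's carbonyl carbon. The alkyne `[CH:8]#[C:1]Cc1ccc(OC)cc1` supplies C1 and C8, joined by a triple bond. C8 is the terminal carbon and bears one hydrogen. C1 bears a methylene group, which links it to a benzene ring with a methoxy group in the para position.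

C4-C1 forms between the carbon end of the nitrile oxide and the substituted alkyne carbon. O3-C8 forms between the oxygen end and the terminal alkyne carbon. At the saddle point the reacting atoms C1, C4, N7, O3 and C8 form a ring of five atoms. C4-N7 drops to a double bond, and C1-C8 drops to a double bond. N7-O3 is drawn as a single bond on both sides.

The product `COc1ccc(C[c:1]2[cH:8][o:3][n:7][c:4]2C(C)=O)cc1` holds a new five-membered ring, running C1, C4, N7, O3, C8 and back to C1, with no formal charges. In it C4 bears the acetyl group, C1 the methylene-linked methoxyphenyl group, and C8 its hydrogen.

Barriers from the separated molecules, in electronic energy, in the gas phase, on geometries optimised at B3LYP-D3(BJ)/def2-SVP. From M06-2X/def2-TZVP to ωB97M-V/def2-TZVP this step's barrier goes from 14.1 kcal/mol to 11.0 kcal/mol: by -3.1 kcal/mol. Its class, 111 steps computed alike, has a median of -2.9 kcal/mol for that change, with eight of ten from -3.8 kcal/mol to -1.5 kcal/mol: this step lies inside that span. What to allow for on a next step of this class computed alike: 1.4 kcal/mol around the barrier at M06-2X/def2-TZVP with the class's median added, as in eight of ten or more of these steps. On this step itself 14.1 kcal/mol with the median added gives 11.2 kcal/mol, 0.2 kcal/mol from the 11.0 kcal/mol at ωB97M-V/def2-TZVP: within that allowance; with nothing added the two barriers lie 3.1 kcal/mol apart; this step is itself among the 111 steps counted.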